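At the reactant end of the path stands `CC(C)(C)O[C@@:7]1(C)[CH2:5][CH:6]=[N:8]1`, a four-membered ring of one nitrogen and three carbons. The ring runs from C7 through C5 and C6 to N8 and back to C7. C7 carries four different groups: a methyl group, a tert-butoxy group bound through its oxygen, the ring nitrogen N8 and the ring methylene carbon C5. C5 holds two hydrogens and is joined to C6, and C6 holds one hydrogen. The ring contains one double bond, C6-N8. The step to follow is `CC(C)(C)O[C@@:7]1(C)[CH2:5][CH:6]=[N:8]1>>CC(C)(C)O/[C:7](C)=[N:8]/[CH:6]=[CH2:5]`. As drawn, from left to right, this step is a four-electron ring opening of a 1-azetine.

On the right of the arrow the ring is gone, and an open chain runs from C5 through C6 and N8 to C7. C5 is now a terminal methylene carbon, C6 still holds one hydrogen, and C7 has three neighbours: the methyl carbon, the oxygen of the tert-butoxy group and N8. One bond breaks, C5-C7. C5-C6 rises to a double bond, N8-C7 rises to a double bond, and C6-N8 drops to a single bond. C5-C6, C6-N8 and N8-C7 link the same atoms on both sides of the arrow. Both structures are neutral and carry no formal charges.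

C5-C7 is the bond to watch along the path. By bond order is meant the Wiberg bond order in the IAO basis. What follows is electronic energy at B3LYP-D3(BJ)/def2-SVP in the gas phase wherever nothing else is named, with each barrier counted from the minimum at the reactant end of the path. Along the path the bonds change in one stage. The atoms to look at are C5 and C7: at 4% of the stretch of the path in which the bonds change the electronic energy at B3LYP-D3(BJ)/def2-SVP in the gas phase is 5.9 kcal/mol above the minimum at the reactant end of the path, with C5-C7 at 1.72 Å (bond order 0.88).

Where does the transition state lie? The transition state lies at 48% of the stretch of the path in which the bonds change. How high is the barrier to reach it? The calculation finds a barrier in electronic energy above the minimum at the reactant end of the path at B3LYP-D3(BJ)/def2-SVP in the gas phase that comes to 20.3 kcal/mol. Beside it stands a barrier in electronic energy above the minimum at the reactant end of the path at ωB97M-V/def2-TZVP//B3LYP-D3(BJ)/def2-SVP in the gas phase that comes to 23.5 kcal/mol. How far has the bond change come at that saddle point? Judged by how far the bond change has come at the transition state, 48% (under 40% early, over 60% late), the transition state is central; the per cent of the stretch says where it lies on the way, which is another measure.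

Where on the stretch does the change of C5-C7 reach its midpoint? C5-C7 is half changed at 50% of the stretch of the path in which the bonds change. C5 and C7 are again the atoms to look at: at 50% of the stretch of the path in which the bonds change the electronic energy at B3LYP-D3(BJ)/def2-SVP in the gas phase is 20.2 kcal/mol above the minimum at the reactant end of the path, with C5-C7 at 2.10 Å (bond order 0.49). At 50% of that stretch the path is not yet at its end: the energy there lies 41.6 kcal/mol above the minimum at the product end of the path. The step comes with a -21.4 kcal/mol reaction energy in electronic energy between the minima at the two ends of the path at B3LYP-D3(BJ)/def2-SVP in the gas phase.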